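`C/[N:7]=[C:4](\C)[C:6](C)(O)[C:9](=O)O`

C6 carries a methyl group, a hydroxyl group and the carboxyl carbon C9. Next to it stands C4, with a methyl group of its own and a double bond to N7, and N7 bears a methyl group as well. As drawn, the step is `C/[N:7]=[C:4](\C)[C:6](C)(O)[C:9](=O)O>>C[N:7]([C:9](=O)O)/[C:4](C)=[C:6](\C)O`. N7-C9 forms and C9-C6 breaks, so the carboxyl group moves from C6 to N7. In the same step N7-C4 drops to a single bond and C4-C6 rises to a double bond. The reacting atoms form a ring of four atoms at the transition state.

What should such a shift look like? From the structures one would expect the hydroxyl group on C6 to push the carboxyl carbon out as C9-C6 stretches. The forecaster reasoned that this push was the driving element, so the cleavage of C9-C6 should run ahead of the formation of N7-C9. The forecaster argued that the bonds made and lost should nearly balance in energy, and it expected the transition state to sit near the middle of the path. The forecaster expected a single smooth passage through one transition state. The forecaster guessed a value for the barrier of a migration with no external help.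

The path can now be followed from the reactant end. What follows is electronic energy at B3LYP-D3(BJ)/def2-SVP in the gas phase wherever nothing else is named, with each barrier counted from the minimum at the reactant end of the path. Likewise, by bond order is meant the Wiberg bond order in the IAO basis.

Attention goes to C9 and its two partners, N7 and C6: 25% into the stretch of the path in which the bonds change, the electronic energy at B3LYP-D3(BJ)/def2-SVP in the gas phase stands at 32.0 kcal/mol above the minimum at the reactant end of the path; N7-C9 is 1.75 Å long (bond order 0.46), C9-C6 is 1.61 Å long (0.83).

Where does the transition state lie? The transition state lies at 45% of the stretch of the path in which the bonds change. At that point, N7-C9 is further along than C9-C6 at the transition state. The blind forecast that the transition state would be central does not hold: judged by how far the bond changes have come, the transition state is late.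

How high does the path go? The calculation gives a barrier in electronic energy above the minimum at the reactant end of the path at B3LYP-D3(BJ)/def2-SVP in the gas phase that comes to 47.9 kcal/mol. Beside it stands a barrier in electronic energy above the minimum at the reactant end of the path at ωB97M-V/def2-TZVP//B3LYP-D3(BJ)/def2-SVP in the gas phase that comes to 51.8 kcal/mol. For the height of the climb, the blind forecast of 40.0 kcal/mol for the barrier in electronic energy above the minimum at the reactant end of the path at B3LYP-D3(BJ)/def2-SVP in the gas phase lies 7.9 kcal/mol under the calculated value.

Do the two bonds change one after the other? N7-C9 is half changed at 31% of the stretch of the path in which the bonds change, and C9-C6 is half changed at 43% of that stretch. On the sequence, the blind forecast that C9-C6 would change before N7-C9 along the path has the numbers leaning against it: they put N7-C9 ahead, though not by enough on every measure for a firm call.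

How many stages does the path have? The forecast that the path would run in one stage holds: the path has a single stage.

On the other side of the transition state, N7 and C6 are again the atoms to look at around C9: 74% into the stretch of the path in which the bonds change, the electronic energy at B3LYP-D3(BJ)/def2-SVP in the gas phase stands at 29.8 kcal/mol above the minimum at the reactant end of the path; N7-C9 is 1.41 Å long (bond order 1.04), C9-C6 is 2.49 Å long (0.05).

At 74% of that stretch the path is not yet at its end: the energy there lies 37.7 kcal/mol above the minimum at the product end of the path. The whole step has a reaction energy in electronic energy between the minima at the two ends of the path at B3LYP-D3(BJ)/def2-SVP in the gas phase that comes to -7.9 kcal/mol. At this level, the step runs further downhill than the near balance that the forecaster expected.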